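On the left of `CCC(=O)[C:1]1=[CH:10][CH2:7][S:8](=O)(=O)[CH2:2][CH:3]=[CH:5]1>>CCC(=O)/[C:1]([CH:10]=[CH2:7])=[CH:5]/[CH:3]=[CH2:2].O=[S:8]=O`, sulfur S8 carries two oxygens and sits in a seven-membered ring between two methylene carbons, C2 and C7. Each methylene carbon has an alkene carbon next to it: C7 is joined to C10, and C2 is joined to C3. The ring holds two double bonds, one between C1 and C10 and one between C3 and C5. A propanoyl group sits on C1, so its ketone carbonyl is attached directly to the diene part of the ring. Reading across the arrow, C7-S8 and C2-S8 break and sulfur leaves with its two oxygens. C7-C10, C1-C5 and C3-C2 each rise to a double bond, while C10-C1 and C5-C3 each drop to a single bond.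

As drawn, from left to right, this step is a cheletropic loss of sulfur dioxide from a 2,7-dihydrothiepine 1,1-dioxide to a hexa-1,3,5-triene whose middle double bond is cis along the chain.

The forecaster reasoned that the radical-like or carbanionic character building on C2 and C7 would spread into the neighbouring alkenes. That spreading should make the barrier accessible. The forecaster expected the ketone on C1 to ease the last part of the path through conjugation with the new triene. The forecaster judged that trading two carbon-sulfur sigma bonds for two pi bonds and sulfur dioxide would be close to an even exchange, but it miscounted, as going from diene to triene gains only one pi bond overall. It reasoned that the split would still end uphill on electronic energy alone.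

How high is the climb? Barriers are counted from the reactant at its lowest located minimum; unless something else is named they are given in electronic energy, in the gas phase, at ωB97M-V/def2-TZVP//B3LYP-D3(BJ)/def2-SVP. For this saddle point the calculation finds a 38.0 kcal/mol barrier in electronic energy above the reactant at its lowest located minimum at ωB97M-V/def2-TZVP//B3LYP-D3(BJ)/def2-SVP in the gas phase. The blind forecast of 31.0 kcal/mol for the barrier in electronic energy above the reactant at its lowest located minimum at ωB97M-V/def2-TZVP//B3LYP-D3(BJ)/def2-SVP in the gas phase lies 7.0 kcal/mol under the calculated value.

The same saddle point can be quoted in other kinds of energy. The first correction gives a 35.1 kcal/mol barrier in electronic energy with zero-point energy above the reactant at its lowest located minimum at ωB97M-V/def2-TZVP//B3LYP-D3(BJ)/def2-SVP in the gas phase. Enthalpy is the next stop, with a 35.7 kcal/mol barrier in enthalpy above the reactant at its lowest located minimum at ωB97M-V/def2-TZVP//B3LYP-D3(BJ)/def2-SVP in the gas phase. Free energy brings a 33.3 kcal/mol barrier in free energy (harmonic, 1 atm) above the reactant at its lowest located minimum at ωB97M-V/def2-TZVP//B3LYP-D3(BJ)/def2-SVP in the gas phase. A different handling of the soft vibrations gives a 33.8 kcal/mol barrier in free energy (low modes after Grimme, 1 atm) above the reactant at its lowest located minimum at ωB97M-V/def2-TZVP//B3LYP-D3(BJ)/def2-SVP in the gas phase.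

A standard state is the reference concentration or pressure that a free energy is quoted for. With the molar reference, the harmonic treatment gives a 33.3 kcal/mol barrier in free energy (harmonic, 1 M) above the reactant at its lowest located minimum at ωB97M-V/def2-TZVP//B3LYP-D3(BJ)/def2-SVP in the gas phase. The Grimme treatment on that reference gives a 33.8 kcal/mol barrier in free energy (low modes after Grimme, 1 M) above the reactant at its lowest located minimum at ωB97M-V/def2-TZVP//B3LYP-D3(BJ)/def2-SVP in the gas phase.

Where does the count begin? A second starting point is the end of the path itself, which gives a 38.0 kcal/mol barrier in electronic energy above the minimum at the reactant end of the path at ωB97M-V/def2-TZVP//B3LYP-D3(BJ)/def2-SVP in the gas phase.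

On where the step ends, the blind forecast of 12.0 kcal/mol for the reaction energy in electronic energy between the separate, relaxed molecules of the two sides at ωB97M-V/def2-TZVP//B3LYP-D3(BJ)/def2-SVP in the gas phase lies 12.1 kcal/mol under the calculated value. The path shows a reaction energy in electronic energy between the minima at the two ends of the path at ωB97M-V/def2-TZVP//B3LYP-D3(BJ)/def2-SVP in the gas phase that comes to 19.9 kcal/mol. The geometry method shows a reaction energy in electronic energy between the minima at the two ends of the path at B3LYP-D3(BJ)/def2-SVP in the gas phase that comes to 8.3 kcal/mol. Full separation brings a reaction energy in electronic energy between the separate, relaxed molecules of the two sides at ωB97M-V/def2-TZVP//B3LYP-D3(BJ)/def2-SVP in the gas phase that comes to 24.1 kcal/mol.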